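`C=[C:1]=[N:6]C.C[NH:9]C`

What has to happen to the bonds? One bond, N9-C1, forms, and the drawn structures show no bond that breaks. The two reactants are `C=[C:1]=[N:6]C` and `C[NH:9]C`. C1 is the middle carbon of the cumulated chain, held between a methylene end and N6. N9 carries two methyl groups and one hydrogen. In the product `[CH2-]/[C:1](=[N:6]\C)[NH+:9](C)C` N9 keeps that hydrogen and bears a formal positive charge, and the methylene end bears the formal negative charge. So the step is a plain addition of the amine nitrogen to C1, with no atom passed on.

How high is the climb to the saddle point, and from where is it counted? A number without its convention says nothing, so the convention comes ahead of any energy: barriers are counted from the separated molecules; unless something else is named they are given in electronic energy, in the gas phase, at B3LYP-D3(BJ)/def2-SVP. The geometries were found at B3LYP-D3(BJ)/def2-SVP, and there the calculation gives a barrier of 10.9 kcal/mol in electronic energy above the separated molecules at B3LYP-D3(BJ)/def2-SVP in the gas phase.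

What part of that figure belongs to the dispersion term? With the term taken out of the same functional, the calculation gives a barrier of 16.9 kcal/mol in electronic energy above the separated molecules at B3LYP/def2-SVP//B3LYP-D3(BJ)/def2-SVP in the gas phase. The calculation finds that at B3LYP-D3(BJ)/def2-SVP, in electronic energy, the D3(BJ) dispersion term lowers the barrier, counted from the separated molecules, by 6.0 kcal/mol.

What does another functional with another basis set make of the same saddle point? The single point gives a barrier of 14.5 kcal/mol in electronic energy above the separated molecules at ωB97M-V/def2-TZVP//B3LYP-D3(BJ)/def2-SVP in the gas phase. Which way does that move the number against the geometry's own level, and by how much? According to the calculation, going from B3LYP-D3(BJ)/def2-SVP to ωB97M-V/def2-TZVP//B3LYP-D3(BJ)/def2-SVP, in electronic energy in the gas phase, raises the barrier, counted from the separated molecules, by 3.6 kcal/mol.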